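The nitrone `CC[N+:2](=[CH2:5])[O-:1]` has an ethyl group on N2, and N2 joins the two ends of the dipole: the formally negative oxygen O1 and the methylene carbon C5. The formal positive charge sits on N2, which is double-bonded to C5 and single-bonded to O1. The alkyne `Fc1ccccc1[C:7]#[CH:6]` has two unlike ends: C6 bears only a hydrogen, and C7 bears a phenyl ring with a fluorine atom ortho to the point of attachment. C5 carries two hydrogens and O1 has no further substituent, while the aryl group stands directly on a reacting atom of the alkyne. Either end of the dipole can meet either alkyne carbon, and this gives a fork with two orientations. One orientation, written `CC[N+:2](=[CH2:5])[O-:1].Fc1ccccc1[C:7]#[CH:6]>>CC[N:2]1[CH2:5][CH:6]=[C:7](c2ccccc2F)[O:1]1`, forms C5-C6 and O1-C7 and leads to `CC[N:2]1[CH2:5][CH:6]=[C:7](c2ccccc2F)[O:1]1`; this is the substituted carbon at oxygen path, with the aryl-bearing carbon joined to O1. The other orientation, written `CC[N+:2](=[CH2:5])[O-:1].Fc1ccccc1[C:7]#[CH:6]>>CC[N:2]1[CH2:5][C:7](c2ccccc2F)=[CH:6][O:1]1`, forms C5-C7 and O1-C6 and leads to `CC[N:2]1[CH2:5][C:7](c2ccccc2F)=[CH:6][O:1]1`; this is the substituted carbon at carbon path, with the aryl-bearing carbon joined to C5. Each product is a five-membered ring of O1, N2, C5, C6 and C7. On both paths C5-N2 drops to a single bond and C6-C7 ends as a double bond.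

From these structures the forecaster reasoned that C7 would prefer the slimmer end of the dipole, O1. It reasoned that the aryl ring would stabilise positive character at C7 and that O1 would attack there. The forecaster argued that C6 would carry the frontier orbital coefficient of the alkyne and would bond to the electrophilic C5. The forecaster expected that the substituted carbon at oxygen path would have the lower barrier. Here the level is ωB97M-V/def2-TZVP//B3LYP-D3(BJ)/def2-SVP in the gas phase, energies are told in electronic energy and a barrier is measured from the separated molecules, save where something else is named. As to the two barriers, the blind forecast that the substituted carbon at oxygen path would have the lower barrier does not hold: the barrier in electronic energy above the separated molecules at ωB97M-V/def2-TZVP//B3LYP-D3(BJ)/def2-SVP in the gas phase on the substituted carbon at oxygen path, 12.6 kcal/mol, and that on the substituted carbon at carbon path, 12.1 kcal/mol, are about the same.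

Both orientations reach a transition state in which the reacting atoms form a ring of five atoms. The forming bonds can be followed there by their lengths and their orders. Bond orders are Wiberg bond orders in the IAO basis, at B3LYP-D3(BJ)/def2-SVP. Where C7 meets O1, the optimised structure has 2.08 Å for C5-C6 and 2.31 Å for O1-C7 at the transition state of the substituted carbon at oxygen path. In terms of progress, C5-C6 has covered 40% of the way to its product bond order, and O1-C7 has covered 22% of the way to its product bond order. At the transition state of the substituted carbon at oxygen path, C5-C6 is further along than O1-C7. Where C7 meets C5, the computed saddle point has 2.26 Å for C5-C7 and 2.01 Å for O1-C6 at the transition state of the substituted carbon at carbon path. On the same scale, C5-C7 has covered 31% of the way to its product bond order, and O1-C6 has covered 33% of the way to its product bond order. At the transition state of the substituted carbon at carbon path, O1-C6 and C5-C7 are about equally far along. Along the reaction coordinate, the transition state is early in both paths.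

Returning to the energies, the barrier in electronic energy above the separated molecules at ωB97M-V/def2-TZVP//B3LYP-D3(BJ)/def2-SVP in the gas phase of the substituted carbon at carbon path and that of the substituted carbon at oxygen path lie 0.5 kcal/mol apart, which counts as about the same. For the fork as a whole, the substituted carbon at carbon path and the substituted carbon at oxygen path lie too close to name a winner. The two products are isomers, each holding the same ring atoms and differing in where the aryl group stands. Turning to these products, the reaction energy in electronic energy between the separate, relaxed molecules of the two sides at ωB97M-V/def2-TZVP//B3LYP-D3(BJ)/def2-SVP in the gas phase on the substituted carbon at oxygen path, -51.5 kcal/mol, and that on the substituted carbon at carbon path, -52.0 kcal/mol, are about the same. The method that supplied the geometries offers its own comparison: the barrier in electronic energy above the separated molecules at B3LYP-D3(BJ)/def2-SVP in the gas phase on the substituted carbon at oxygen path, 6.1 kcal/mol, and that on the substituted carbon at carbon path, 7.0 kcal/mol, are about the same.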